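`C/[N:7]=[C:9](\C)[O:1][c:3]1ccccc1-c1ccoc1`

C3-N7 has to be made and C3-O1 has to be broken: find those two bonds in `C/[N:7]=[C:9](\C)[O:1][c:3]1ccccc1-c1ccoc1>>C[N:7]([C:9](C)=[O:1])[c:3]1ccccc1-c1ccoc1`. The step drawn here, read from left to right, is a Chapman rearrangement.

What are you looking at on the left? An aryl imidate. Take its atoms from the ring outward. C3 is a carbon of a benzene ring, and it carries O1. O1 is bonded to C9. C9 carries a methyl group and is double-bonded to N7, and N7 carries a methyl group of its own. The drawing fixes the geometry of that double bond: the methyl on C9 and the methyl on N7 stand on the same side, with O1 across from the methyl on N7. What lies next to C3? One ring neighbour of C3 bears a furan ring, joined through a furan carbon that has no bond to the furan oxygen. That link between the two rings appears on both sides of the arrow, and no bond of either ring changes as drawn.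

So what happens at C3? This ring carbon trades its oxygen for a nitrogen: C3-O1 breaks and C3-N7 forms, in the same step. Two further bonds change their order: O1-C9 rises to a double bond, and C9-N7 drops to a single bond. What do you have on the right? A tertiary amide: N7 now bears three carbons, C3, C9 and its methyl, and O1 is a carbonyl oxygen on C9, bonded to no other atom.

Gas phase, electronic energies, barriers from the reactant at its lowest located minimum; the geometries come from B3LYP-D3(BJ)/def2-SVP. From B3LYP-D3(BJ)/def2-SVP to ωB97M-V/def2-TZVP this step's barrier goes from 40.0 kcal/mol to 40.5 kcal/mol: by +0.5 kcal/mol. That move has a median of +0.3 kcal/mol in its class (117 steps computed alike) and runs from -0.8 kcal/mol to +1.3 kcal/mol in eight of ten: this step lies inside that span. Between B3LYP-D3(BJ)/def2-SVP and ωB97M-V/def2-TZVP the class's median move is small, +0.3 kcal/mol: on a next step of this class computed alike it is the allowance that counts: 1.1 kcal/mol around the barrier at B3LYP-D3(BJ)/def2-SVP with the median added, as in eight of ten or more of these steps. This step's own sum, 40.3 kcal/mol, misses its barrier at ωB97M-V/def2-TZVP by 0.2 kcal/mol: within the allowance; taken as it is, the barrier at B3LYP-D3(BJ)/def2-SVP misses that at ωB97M-V/def2-TZVP by 0.5 kcal/mol; this step is itself among the 117 steps counted.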